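The forecaster thought of a shift of the cyano group from one end of a three-atom frame to the other. What do the drawn structures say? In `C[C@H:3]([C:2]#N)/[C:1](O)=[N:4]/N` the cyano carbon C2 is bonded to C3, which also carries a methyl group and is joined to C1. C1 bears the hydroxyl group and is doubly bonded to N4, and N4 carries an amino group. In `C/[CH:3]=[C:1](\O)[N:4](N)[C:2]#N` the cyano group stands on N4. So N4-C2 forms and C3-C2 breaks. The reacting atoms C1, C2, C3 and N4 make up a ring of four atoms at the transition state.

The forecaster reasoned that such a shift of a carbon group would normally be very unfavourable. It reasoned that a cyano group could be a special case, since the migrating carbon might carry negative charge while the rest might be a cation helped by the lone pairs on oxygen and nitrogen. The forecaster expected the climb to stay high all the same, since no solvent would support a separation of charge. It pictured a bridged arrangement in which both partial bonds would be stretched, with the breaking bond expected to be somewhat the longer of the two. The forecaster assumed that the energy change between the two ends would not be great, so the transition state should lie in the middle of the path.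

What has to be known before anything else? The geometry of the saddle point. For the new bond, the optimised structure has an N4-C2 distance of 1.48 Å at the transition state, to be set beside an N4-C2 distance of 1.33 Å at the product end of the path. On that length: the blind forecast of 2.05 Å for N4-C2 at the transition state came out 0.57 Å too long. And the bond that is given up? It starts with a C3-C2 distance of 1.47 Å at the reactant end of the path, and the saddle point shows a C3-C2 distance of 1.91 Å at the transition state. The forecast of 2.15 Å for C3-C2 came out 0.24 Å too long.

How high is the saddle point? An energy needs its convention: what follows is electronic energy at M06-2X/def2-TZVP on geometries from B3LYP-D3(BJ)/def2-SVP in the gas phase wherever nothing else is named, with each barrier counted from the minimum at the reactant end of the path. Does the choice of functional matter here? On the optimisation level itself the calculation finds a barrier in electronic energy above the minimum at the reactant end of the path at B3LYP-D3(BJ)/def2-SVP in the gas phase that comes to 64.5 kcal/mol. A second functional gives a barrier in electronic energy above the minimum at the reactant end of the path at ωB97M-V/def2-TZVP//B3LYP-D3(BJ)/def2-SVP in the gas phase that comes to 69.1 kcal/mol. The value to be judged is a barrier in electronic energy above the minimum at the reactant end of the path at M06-2X/def2-TZVP//B3LYP-D3(BJ)/def2-SVP in the gas phase that comes to 68.9 kcal/mol. As for the barrier, the blind forecast of 44.0 kcal/mol for the barrier in electronic energy above the minimum at the reactant end of the path at M06-2X/def2-TZVP//B3LYP-D3(BJ)/def2-SVP in the gas phase came out 24.9 kcal/mol too low. What of the two ends of the path? Between them lies a reaction energy of 20.5 kcal/mol in electronic energy between the minima at the two ends of the path at M06-2X/def2-TZVP//B3LYP-D3(BJ)/def2-SVP in the gas phase. At this level the energy change between the two ends is greater than the forecaster assumed.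

Where on the path does the saddle point stand? That question needs bond orders, and a word on what they are: the bond orders are of Wiberg's kind, in the IAO basis and the charges are IAO charges, at B3LYP-D3(BJ)/def2-SVP. In the calculation, N4-C2 has made 72% of its change in bond order at the transition state, and C3-C2 has made 51% of its change in bond order. Over both bonds, on average the two forming and breaking bonds stand at 62% of their change in bond order. On the place of the saddle point along the path, the blind forecast that the transition state would be central does not hold: this is a late transition state.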